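One reaction, as drawn: `C=[C:6](C)[CH2:9][CH2:3][N:8](C)N>>[CH2:9]=[CH2:3].C=[C:6](C)[N:8](C)N`.

The forecaster pictured a concerted four-centre fragmentation. What does the drawing offer for that? N8 carries a methyl group and an amino group, and a two-carbon chain, C3 and C9, links it to the alkene carbon C6. C6 also bears a methyl group and a terminal methylene. On the product side N8 sits on C6, and C3 and C9 leave as ethylene. So N8-C6 forms, C9-C6 breaks, C3-N8 breaks, and C3-C9 rises to a double bond.

What would such a step cost? The forecaster reasoned that C6, C9, C3 and N8 would form a four-membered ring in the transition state. Two sigma bonds would be breaking and one forming, with no orbital phase relief to ease the exchange. The geometry was thought to force poor overlap between the breaking and forming bonds. C9-C6 was thought to be a strong carbon-carbon single bond next to an alkene. The forecaster reasoned that its rupture would get no help from a weak-bond leaving group.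

Would anything help? N8 should be a good nucleophile toward C6 on account of its lone pair and its amino neighbour. The developing double bond between C3 and C9 should add some driving force. Still, the forecaster judged that the forbidden-type topology would dominate. The forecaster concluded that the barrier would stand above that of an ordinary six-centre retro-ene.

And what would the transition state look like? The forecaster expected all three bond changes to be roughly half done, giving a central position. The forecaster assumed that the breaking C9-C6 and the forming N8-C6 would each stand between a bonded value and full separation.

How high is the step, then? What follows is electronic energy at M06-2X/def2-TZVP on geometries from B3LYP-D3(BJ)/def2-SVP in the gas phase wherever nothing else is named, with each barrier counted from the minimum at the reactant end of the path. Between the two ends of the path the calculation arrives at a reaction energy in electronic energy between the minima at the two ends of the path at M06-2X/def2-TZVP//B3LYP-D3(BJ)/def2-SVP in the gas phase that comes to 19.8 kcal/mol. The climb itself comes out as a barrier of 81.6 kcal/mol in electronic energy above the minimum at the reactant end of the path at M06-2X/def2-TZVP//B3LYP-D3(BJ)/def2-SVP in the gas phase. The blind forecast of 66.0 kcal/mol for the barrier in electronic energy above the minimum at the reactant end of the path at M06-2X/def2-TZVP//B3LYP-D3(BJ)/def2-SVP in the gas phase came out 15.6 kcal/mol too low.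

How long are the two bonds at the saddle point? N8-C6 comes to rest with an N8-C6 distance of 1.40 Å at the product end of the path. On the way there it passes through an N8-C6 distance of 1.53 Å at the transition state. The forecast of 2.00 Å for N8-C6 came out 0.47 Å too long. The carbon-carbon bond sets out with a C9-C6 distance of 1.51 Å at the reactant end of the path. The stretched bond then shows a C9-C6 distance of 2.29 Å at the transition state. The forecast of 2.10 Å for C9-C6 came out 0.19 Å too short.

What of the third bond, and of the motion across the saddle point? The optimised structure of C3-N8 shows a C3-N8 distance of 1.45 Å at the reactant end of the path and a C3-N8 distance of 1.62 Å at the transition state. The saddle point carries a single imaginary frequency of 381i cm-1. C9-C6 makes up 65% of the stretching of the three forming and breaking bonds in the imaginary mode, and C3-N8 makes up 32% of the stretching of the three forming and breaking bonds in the imaginary mode. N8-C6 makes up 3% of the stretching of the three forming and breaking bonds in the imaginary mode.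

Where does the charge go? Bond orders are Wiberg bond orders in the IAO basis and charges are IAO charges, at B3LYP-D3(BJ)/def2-SVP. On C9 the calculation has a charge of -0.26 e on C9 at the reactant end of the path, and then a charge of -0.55 e on C9 at the transition state. For N8 the pair is a charge of -0.16 e on N8 at the reactant end of the path, and then a charge of 0.10 e on N8 at the transition state.

The last question is how far each bond has come. The ring at the saddle point carries an N8-C6 bond order of 0.87 and a C3-C9 bond order of 1.16. The bond order of C3-N8 at the transition state, 0.75, is larger than that of C9-C6, 0.32. N8-C6 has made 78% of its change in bond order at the transition state; C9-C6 has made 69% of its change in bond order; C3-N8 has made 26% of its change in bond order. Against the forecaster's guess that each change would be roughly half done, N8-C6 and C9-C6 have gone further and C3-N8 falls well short. On average the three forming and breaking bonds stand at 58% of their change in bond order, with a synchronicity of 0.73 at the transition state. The blind forecast that the transition state would be central holds: the transition state is central.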